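`C[c:8]1[n:3][n:9][cH:1][n:7][n:6]1.C[CH:10]=[CH2:2]>>C[C@:8]12[N:3]=[N:9][C@H:1]([N:7]=[N:6]1)[CH2:2][C@@H:10]2C`

`C[c:8]1[n:3][n:9][cH:1][n:7][n:6]1.CC(C)O[CH:10]=[CH2:2]>>CC(C)O[C@H:10]1[C@@:8]2(C)[N:3]=[N:9][C@H:1]([N:7]=[N:6]2)[CH2:2]1`

The pair shown is made of two reactions of a single class: each time, from left to right as drawn, a Diels-Alder reaction of an azine with an alkene or allene.

One group separates the two reactions: C10 bears a methyl group in the methyl member and an isopropoxy group, attached through its oxygen, in the isopropoxy member. On the left-hand side of each reaction stand two molecules. One is the same tetrazine in both members, a six-membered ring running C8, N3, N9, C1, N7, N6, with a methyl group on C8 and a hydrogen on C1. The other is an alkene with the double bond C10-C2, in which C2 is a methylene end: propene in the methyl member, isopropyl vinyl ether in the isopropoxy member. On the right-hand side of each reaction stands one bicyclic molecule. Two bonds form, C8-C10 and C1-C2, and they join C8 and C1 through a two-carbon bridge. C10-C2 drops to a single bond. N6-N7 rises to a double bond, as does N3-N9. C8-N6, C8-N3, N7-C1 and N9-C1 each drops to a single bond. The changed group stands on C10, an atom whose bonds change: on the left-hand side this is an alkene carbon, on the right-hand side the bridge carbon bonded to C8.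

Right-hand side less left-hand side, taken between the separate, relaxed molecules of the two sides: that is either member's reaction energy; reaction energies are ranked with their signs, the more negative being the lower, and not ranked at 1.0 kcal/mol or less apart; the four reaction energies are electronic energies, computed for the gas phase; structures are not part of the comparison: reactants and products are those optimised at B3LYP-D3(BJ)/def2-SVP for both levels.

The methyl member's reaction energy at B3LYP-D3(BJ)/def2-SVP amounts to -22.6 kcal/mol, the isopropoxy member's to -18.0 kcal/mol, so that the methyl member lies 4.6 kcal/mol lower.

At B3LYP-D3(BJ)/def2-TZVP, -17.6 kcal/mol is computed as the reaction energy of the methyl member, -12.9 kcal/mol as that of the isopropoxy member, so that the methyl member lies 4.7 kcal/mol lower.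

The isopropoxy member's reaction energy less the methyl member's equals the energy of an exchange on paper, in which the isopropoxy member's reaction runs forwards and the methyl member's backwards.

On going from B3LYP-D3(BJ)/def2-SVP to B3LYP-D3(BJ)/def2-TZVP the reaction energy of the methyl member shifts by +5.0 kcal/mol, the one of the isopropoxy member by +5.1 kcal/mol; the difference was +4.6 kcal/mol and becomes +4.7 kcal/mol: a change of 0.1 kcal/mol.

From 277 reactions of this class 319 pairs were formed and counted: the median shift of a reaction energy is 5.9 kcal/mol in size, the median change of a difference 0.6 kcal/mol; eight in ten differences change by 1.2 kcal/mol or less; a lower member is named at B3LYP-D3(BJ)/def2-SVP in 233 pairs; at B3LYP-D3(BJ)/def2-TZVP that member stays lower in 206, gives way in none, and the call is too close in 27; the pairs counted for the class include this pair.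

In the case of one more pair from this class, the difference at B3LYP-D3(BJ)/def2-TZVP can be put equal to the one at B3LYP-D3(BJ)/def2-SVP, a rule that is off by 1.2 kcal/mol or less eight times out of ten; the lower member stays the lower in 206 of 233 pairs that can be ranked; single reaction energies are shifted at least twice as much, 5.9 kcal/mol against 0.6 kcal/mol in the median; the counts compare one setting with the other and give no verdict on either level.

The rule, applied to this pair, misses by 0.1 kcal/mol, within the 1.2 kcal/mol allowed; and the methyl member keeps the lower reaction energy from B3LYP-D3(BJ)/def2-SVP to B3LYP-D3(BJ)/def2-TZVP.

How often such an estimate holds was counted on some computed cases of the class; for further cases it may hold less often.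

The reaction energies are better taken from ωB97M-V/def2-TZVP, which on the same geometries gives -25.9 kcal/mol for the methyl member and -21.7 kcal/mol for the isopropoxy member.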